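I start with the drawing: `C=C/[CH:8]=[CH:7]\[CH:3]=[C:6](\F)[CH2:9]c1ccccc1>>C=C[CH2:8]/[CH:7]=[CH:3]\[C:6](F)=[CH:9]\c1ccccc1`. C9 carries the phenyl ring and H9. Its neighbour C6 carries the fluorine. C8, at the other end of the chain, carries a vinyl group. C3 and C7 carry only their own hydrogens. The chain between the two ends runs C9, C6, C3, C7, C8. I commit to the bookkeeping now. H9-C9 breaks and H9-C8 forms. C9-C6 rises to a double bond. C6-C3 drops to a single bond. C3-C7 rises to a double bond. C7-C8 drops to a single bond. The fluorine stays on C6, and the phenyl ring stays on C9.

The step drawn here, read from left to right, is a [1,5]-sigmatropic hydrogen shift.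

The structures come from one optimisation at B3LYP-D3(BJ)/def2-SVP: the saddle point and the minima on both sides. Every other level I take is a single point on those structures. That leaves me with open questions. How high is the barrier? What does the reaction energy come to? How far do both numbers differ from level to level?

The level is B3LYP-D3(BJ)/def2-SVP in the gas phase and the energies are given in electronic energy, unless something else is named; a barrier is counted from the reactant at its lowest located minimum. For H9 to pass from C9 to C8, the calculation gives a barrier in electronic energy above the reactant at its lowest located minimum at B3LYP-D3(BJ)/def2-SVP in the gas phase that comes to 38.7 kcal/mol. Between the two sides stands a reaction energy of 2.5 kcal/mol in electronic energy between the separate, relaxed molecules of the two sides at B3LYP-D3(BJ)/def2-SVP in the gas phase.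

I change the basis set next and leave everything else alone. This single point brings a barrier in electronic energy above the reactant at its lowest located minimum at B3LYP-D3(BJ)/def2-TZVP//B3LYP-D3(BJ)/def2-SVP in the gas phase that comes to 40.6 kcal/mol. Beside it stands a reaction energy of 3.7 kcal/mol in electronic energy between the separate, relaxed molecules of the two sides at B3LYP-D3(BJ)/def2-TZVP//B3LYP-D3(BJ)/def2-SVP in the gas phase. Going from B3LYP-D3(BJ)/def2-SVP to B3LYP-D3(BJ)/def2-TZVP//B3LYP-D3(BJ)/def2-SVP, in electronic energy in the gas phase, raises the barrier, counted from the reactant at its lowest located minimum, by 1.9 kcal/mol.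

Now I return to the basis set of the geometry and change the functional. What comes out? I get a barrier in electronic energy above the reactant at its lowest located minimum at PBE0-D3(BJ)/def2-SVP//B3LYP-D3(BJ)/def2-SVP in the gas phase that comes to 36.7 kcal/mol. The two sides are separated by a reaction energy of 2.8 kcal/mol in electronic energy between the separate, relaxed molecules of the two sides at PBE0-D3(BJ)/def2-SVP//B3LYP-D3(BJ)/def2-SVP in the gas phase. Going from B3LYP-D3(BJ)/def2-SVP to PBE0-D3(BJ)/def2-SVP//B3LYP-D3(BJ)/def2-SVP, in electronic energy in the gas phase, lowers the barrier, counted from the reactant at its lowest located minimum, by 1.9 kcal/mol.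

Two levels share one basis set, and I take them as a pair. The first single point brings a barrier in electronic energy above the reactant at its lowest located minimum at M06-2X/6-311+G(d,p)//B3LYP-D3(BJ)/def2-SVP in the gas phase that comes to 41.9 kcal/mol. With it comes a reaction energy of 3.1 kcal/mol in electronic energy between the separate, relaxed molecules of the two sides at M06-2X/6-311+G(d,p)//B3LYP-D3(BJ)/def2-SVP in the gas phase. Going from B3LYP-D3(BJ)/def2-SVP to M06-2X/6-311+G(d,p)//B3LYP-D3(BJ)/def2-SVP, in electronic energy in the gas phase, raises the barrier, counted from the reactant at its lowest located minimum, by 3.2 kcal/mol.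

The second of the pair brings a barrier in electronic energy above the reactant at its lowest located minimum at ωB97X-D/6-311+G(d,p)//B3LYP-D3(BJ)/def2-SVP in the gas phase that comes to 41.8 kcal/mol. Its partner number is a reaction energy of 4.0 kcal/mol in electronic energy between the separate, relaxed molecules of the two sides at ωB97X-D/6-311+G(d,p)//B3LYP-D3(BJ)/def2-SVP in the gas phase. Going from B3LYP-D3(BJ)/def2-SVP to ωB97X-D/6-311+G(d,p)//B3LYP-D3(BJ)/def2-SVP, in electronic energy in the gas phase, raises the barrier, counted from the reactant at its lowest located minimum, by 3.1 kcal/mol.

One level remains. What does it give on the same structures? I find a barrier in electronic energy above the reactant at its lowest located minimum at ωB97M-V/def2-TZVP//B3LYP-D3(BJ)/def2-SVP in the gas phase that comes to 42.1 kcal/mol. The two sides stand apart by a reaction energy of 3.4 kcal/mol in electronic energy between the separate, relaxed molecules of the two sides at ωB97M-V/def2-TZVP//B3LYP-D3(BJ)/def2-SVP in the gas phase. Going from B3LYP-D3(BJ)/def2-SVP to ωB97M-V/def2-TZVP//B3LYP-D3(BJ)/def2-SVP, in electronic energy in the gas phase, raises the barrier, counted from the reactant at its lowest located minimum, by 3.4 kcal/mol.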